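Two molecules stand on the left. In `[BH3-:5][NH3+:1]` boron B5 bears three hydrogens, H5 among them, and nitrogen N1 bears three, H1 among them. B5 and N1 are bonded to each other, with a formal negative charge on B5 and a formal positive charge on N1. In `CC(C)OC[C:2](C)=[O:3]` the carbonyl carbon C2 bears a methyl group and a methylene group, and O3 is double-bonded to C2. The methylene group is joined through an ether oxygen to an isopropyl group.

The whole step as drawn is `[BH3-:5][NH3+:1].CC(C)OC[C:2](C)=[O:3]>>[BH2:5][NH2:1].CC(C)OC[C@@H:2](C)[OH:3]`. As drawn, from left to right, this step is a transfer of two hydrogens from an amine borane to a carbonyl group.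

Which atoms give up a hydrogen, and which take one? N1 gives up H1 and B5 gives up H5: H1-N1 breaks and B5-H5 breaks. O3 takes H1 and C2 takes H5: H1-O3 forms and H5-C2 forms. N1 and B5 are bonded neighbours, and C2 and O3 are bonded neighbours as well.

What becomes of the carbonyl group? C2-O3 drops to a single bond. The methyl group, the methylene group, the ether oxygen and the isopropyl group stay as drawn on the left.

What is new in the products? Each reactant gives one product. In the alcohol `CC(C)OC[C@@H:2](C)[OH:3]`, C2 now bears the former H5 and O3 now bears the former H1 as a hydroxyl group; C2 carries four different groups and is a stereocentre as drawn. In `[BH2:5][NH2:1]`, B5 and N1 each bear two hydrogens and carry no formal charge.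

The geometries come from B3LYP-D3(BJ)/def2-SVP; the barriers, electronic energies in the gas phase, count from the complex of the two partners. The two molecules first bind to a complex that lies 14.9 kcal/mol below them at B3LYP-D3(BJ)/def2-SVP; the saddle point lies above that complex and 0.2 kcal/mol below the separated molecules: hence the barriers here count from the complex. Keep basis-set superposition in mind: with a double-zeta basis, partners that sit close use each other's basis functions, so the complex and the saddle point both come out a few kcal/mol too low relative to the separated molecules.

The barrier of this step: 14.7 kcal/mol at B3LYP-D3(BJ)/def2-SVP; 15.4 kcal/mol at B3LYP-D3(BJ)/def2-TZVP; the move, +0.7 kcal/mol. The 155 steps of its class computed alike show +1.4 kcal/mol in the median for that change, eight of ten between +0.7 kcal/mol and +1.9 kcal/mol: this step lies at the lower edge of that span. A next step of this class computed alike: its barrier at B3LYP-D3(BJ)/def2-SVP plus the class's median, give or take 0.7 kcal/mol, is what to expect at B3LYP-D3(BJ)/def2-TZVP: it held in eight of ten or more of these steps. On this step itself 14.7 kcal/mol with the median added gives 16.1 kcal/mol, 0.7 kcal/mol from the 15.4 kcal/mol at B3LYP-D3(BJ)/def2-TZVP: within that allowance; with nothing added the two barriers lie 0.7 kcal/mol apart; this step is one of the 155 steps counted.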